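The diene `[CH2:7]=[CH:5]/[CH:9]=[CH:8]/N(C)C` carries a dimethylamino group on its end carbon C8, while the other end, C7, is an unsubstituted methylene. In the alkene `[CH2:2]=[CH:1]C(=O)OC` the methyl ester group sits on C1, and C2 is a methylene end. In the product `COC(=O)[C@H:1]1[CH2:2][CH2:7][CH:5]=[CH:9][C@H:8]1N(C)C` the new bonds C7-C2 and C8-C1 close a ring of six atoms. The amino and ester groups stand on neighbouring ring carbons. C5-C9 rises to a double bond. C7-C5, C9-C8 and C2-C1 each drop to a single bond. The transition state has the endo shape, with the ester carbonyl group s-cis to the reacting C2-C1 double bond.

The forecaster reasoned that the amino group pushes electron density through the diene toward its unsubstituted end. It reasoned that the ester group pulls density out of the alkene, so that the two partners would be polarised in complementary fashion. Such a pairing was expected to give a barrier below that of an unsubstituted diene with an unsubstituted alkene. For the reaction energy the forecaster argued that the trade of pi bonds for sigma bonds should release energy, and that the loss of conjugation between nitrogen and diene would trim the gain.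

As a convention for what comes next, energies are given in electronic energy at ωB97M-V/def2-TZVP//B3LYP-D3(BJ)/def2-SVP in the gas phase, unless something else is named, and a barrier is counted from the separated molecules. For this saddle point the calculation finds a 12.1 kcal/mol barrier in electronic energy above the separated molecules at ωB97M-V/def2-TZVP//B3LYP-D3(BJ)/def2-SVP in the gas phase. On the height of the climb: the blind forecast of 11.0 kcal/mol for the barrier in electronic energy above the separated molecules at ωB97M-V/def2-TZVP//B3LYP-D3(BJ)/def2-SVP in the gas phase lies 1.1 kcal/mol under the calculated value and counts as a hit. The blind forecast of -38.0 kcal/mol for the reaction energy in electronic energy between the separate, relaxed molecules of the two sides at ωB97M-V/def2-TZVP//B3LYP-D3(BJ)/def2-SVP in the gas phase lies 0.3 kcal/mol over the calculated value and counts as a hit.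

The same saddle point can be quoted in other kinds of energy. As a start, going from electronic energy to electronic energy with zero-point energy at B3LYP-D3(BJ)/def2-SVP in the gas phase raises the barrier, counted from the separated molecules, by 2.1 kcal/mol. With thermal terms included, going from electronic energy to enthalpy at B3LYP-D3(BJ)/def2-SVP in the gas phase raises the barrier, counted from the separated molecules, by 1.2 kcal/mol. The enthalpy figure is then a 13.3 kcal/mol barrier in enthalpy above the separated molecules at ωB97M-V/def2-TZVP//B3LYP-D3(BJ)/def2-SVP in the gas phase. Next in line, going from electronic energy to free energy (harmonic, 1 atm) at B3LYP-D3(BJ)/def2-SVP in the gas phase raises the barrier, counted from the separated molecules, by 15.8 kcal/mol. The outcome is a 28.0 kcal/mol barrier in free energy (harmonic, 1 atm) above the separated molecules at ωB97M-V/def2-TZVP//B3LYP-D3(BJ)/def2-SVP in the gas phase. In the treatment of low modes after Grimme, the entropy of each vibration lies between that of a harmonic oscillator and that of a free rotor, closer to the rotor the softer the vibration, while zero-point energy and enthalpy stay harmonic. This treatment leads to a 28.5 kcal/mol barrier in free energy (low modes after Grimme, 1 atm) above the separated molecules at ωB97M-V/def2-TZVP//B3LYP-D3(BJ)/def2-SVP in the gas phase. A change of the standard state alone yields a 26.6 kcal/mol barrier in free energy (low modes after Grimme, 1 M) above the separated molecules at ωB97M-V/def2-TZVP//B3LYP-D3(BJ)/def2-SVP in the gas phase.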